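`C[C:7](=O)/[C:5](C)=[CH:9]/CN`

A: Take the ring of four atoms at the saddle point, C7, C5, C9 and H9, in the step `C[C:7](=O)/[C:5](C)=[CH:9]/CN>>C[C:5]#[C:9]CN.C[CH:7]=O`.

B: What can we read off the drawing for that ring?

A: On the left, H9 is bonded to C9. C5 carries a methyl group and C9 carries the aminomethyl chain. C7 is the carbonyl carbon, bonded to C5. On the right, the former H9 is bonded to C7, and that carbonyl carbon has parted from C5.

B: Then C7-H9 forms, C9-H9 breaks and C7-C5 breaks. What about C5-C9?

A: It is drawn double on the left and triple on the right. One molecule gives two.

B: Where do the structures come from?

A: The saddle point and the minima on both sides were optimised at B3LYP-D3(BJ)/def2-SVP. Every other level is a single point on those structures.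

B: Then there are three things to ask. How high is the barrier at the level of the optimisation? What is the reaction energy there? And how far does each number differ at the other levels?

A: The level is B3LYP-D3(BJ)/def2-SVP in the gas phase and the energies are given in electronic energy, unless something else is named; a barrier is counted from the minimum at the reactant end of the path. The calculation finds a barrier in electronic energy above the minimum at the reactant end of the path at B3LYP-D3(BJ)/def2-SVP in the gas phase that comes to 93.7 kcal/mol. Beside it stands a reaction energy of 39.8 kcal/mol in electronic energy between the minima at the two ends of the path at B3LYP-D3(BJ)/def2-SVP in the gas phase.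

B: On to the next level. What does it give for this saddle point?

A: The step has a barrier in electronic energy above the minimum at the reactant end of the path at B3LYP/def2-SVP//B3LYP-D3(BJ)/def2-SVP in the gas phase that comes to 93.4 kcal/mol. With it comes a reaction energy of 38.0 kcal/mol in electronic energy between the minima at the two ends of the path at B3LYP/def2-SVP//B3LYP-D3(BJ)/def2-SVP in the gas phase.

B: And the shift against the level of the optimisation?

A: Going from B3LYP-D3(BJ)/def2-SVP to B3LYP/def2-SVP//B3LYP-D3(BJ)/def2-SVP, in electronic energy in the gas phase, moves the barrier, counted from the minimum at the reactant end of the path, by 0.3 kcal/mol, which counts as about the same.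

B: One level is left. What are its two numbers for the same structures?

A: For the barrier, the step has a barrier in electronic energy above the minimum at the reactant end of the path at ωB97M-V/def2-TZVP//B3LYP-D3(BJ)/def2-SVP in the gas phase that comes to 94.1 kcal/mol. The two ends of the step are separated by a reaction energy of 38.6 kcal/mol in electronic energy between the minima at the two ends of the path at ωB97M-V/def2-TZVP//B3LYP-D3(BJ)/def2-SVP in the gas phase.

B: And its shift?

A: Going from B3LYP-D3(BJ)/def2-SVP to ωB97M-V/def2-TZVP//B3LYP-D3(BJ)/def2-SVP, in electronic energy in the gas phase, moves the barrier, counted from the minimum at the reactant end of the path, by 0.4 kcal/mol, which counts as about the same.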